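The forecaster pictured a 1,2-shift on seeing the two structures. Let us draw what it had in front of it. The reactant is `CN[C:8](=O)/[C:1]([OH:5])=[CH:2]/O`: C1 and C2 are joined by a double bond, each bears a hydroxyl group, and C1 also bears the amide carbon C8. The product is `[H]/[O+:5]=[C-:1]\[CH:2](O)[C:8](=O)NC`: the amide carbon now stands on C2, which has four single bonds, and C1 is left with two neighbours only, C2 and O5. Two bonds are at stake, then. C8-C2 forms. C8-C1 breaks. With C1, C2 and C8 as the reacting atoms, the transition state is a ring of three atoms.

How did the reasoning go from there? The forecaster reasoned that a divalent carbon helped only by the lone pair of its hydroxyl oxygen should lie high above the enediol amide. It reasoned that the amide carbonyl could take up some electron density from the double bond while it bridges, and that the two hydroxyl groups could feed that interaction. The forecaster judged that this help could not pay for unmaking the pi bond while a carbene centre is generated. From such a climb it expected a costly barrier and a transition state that would look like the product. For the geometry the forecaster pictured the old bond as strongly stretched, and it expected the new bond to be the shorter of the two. In the forecaster's view the new bond would be largely made while the old one was still being released.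

Now we turn to what the calculation gives, geometry before energy. At one end of the path we find C8-C1 at 1.49 Å at the reactant end of the path, and at the other end C8-C2 at 1.54 Å at the product end of the path. Between them the saddle point shows 1.82 Å for C8-C2 and 1.94 Å for C8-C1 at the transition state. A word on terms for what comes next: by bond order is meant the Wiberg bond order in the IAO basis, by charge the IAO charge, at B3LYP-D3(BJ)/def2-SVP. For the bridging carbon the calculation gives a bond order of 0.51 for C8-C2 at the transition state and a bond order of 0.39 for C8-C1. Put as progress, the two forming and breaking bonds have made 59% of their change in bond order on average. As for the shape of the path, the path has a single stage.

Then the energies, and the convention comes with them: energies are given in electronic energy at M06-2X/def2-TZVP//B3LYP-D3(BJ)/def2-SVP in the gas phase, unless something else is named, and a barrier is counted from the minimum at the reactant end of the path. For the shift the calculation gives a barrier of 68.0 kcal/mol in electronic energy above the minimum at the reactant end of the path at M06-2X/def2-TZVP//B3LYP-D3(BJ)/def2-SVP in the gas phase. For the carbene product it gives a reaction energy of 50.6 kcal/mol in electronic energy between the minima at the two ends of the path at M06-2X/def2-TZVP//B3LYP-D3(BJ)/def2-SVP in the gas phase.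

We go through the items one by one. On the new bond: the blind forecast of 1.75 Å for C8-C2 at the transition state came out 0.07 Å too short, which counts as a hit. On the old bond: the forecast of 2.05 Å for C8-C1 came out 0.11 Å too long, which counts as a hit. On the position of the saddle point along the path: the blind forecast that the transition state would be late does not hold: the transition state is central. On the height of the climb: the blind forecast of 52.0 kcal/mol for the barrier in electronic energy above the minimum at the reactant end of the path at M06-2X/def2-TZVP//B3LYP-D3(BJ)/def2-SVP in the gas phase came out 16.0 kcal/mol too low.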